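The bonds to find in `COC(=O)[C:11]1=[C:1](C(F)(F)F)[C@H:8]2[C:10](Cl)=[CH:2][C@@H:3]1[C:7](=O)[O:6]2>>O=[C:7]=[O:6].COC(=O)[c:11]1[cH:3][cH:2][c:10](Cl)[cH:8][c:1]1C(F)(F)F` are C3-C7 and C8-O6: both break. Read the reactant with me. C3 and C8 belong to a six-membered carbon ring, and the bridge of C7 and O6 spans them. C1 bears the trifluoromethyl group, C10 the chlorine and C11 the ester group. Cut the bridge, and what leaves? C7 and O6 go off as carbon dioxide, `O=[C:7]=[O:6]`, and O6-C7 rises to a double bond. What stays is the ring, now `COC(=O)c1ccc(Cl)cc1C(F)(F)F`, with each substituent on its old atom.

The step drawn here, read from left to right, is a retro-Diels-Alder loss of carbon dioxide from the bicyclic adduct of a 2-pyrone and an alkyne.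

What is open? How high does the saddle point stand, and what becomes of that figure when you change the kind of energy or the level? For everything below, the level is ωB97M-V/def2-TZVP//B3LYP-D3(BJ)/def2-SVP in the gas phase and the energies are given in electronic energy, unless something else is named; a barrier is counted from the reactant at its lowest located minimum.

So, how high? The calculation gives a barrier in electronic energy above the reactant at its lowest located minimum at ωB97M-V/def2-TZVP//B3LYP-D3(BJ)/def2-SVP in the gas phase that comes to 22.1 kcal/mol. Is that "the barrier"? It is one way of quoting it, so let us walk through the kinds of energy. The opening correction brings you to a barrier in electronic energy with zero-point energy above the reactant at its lowest located minimum at ωB97M-V/def2-TZVP//B3LYP-D3(BJ)/def2-SVP in the gas phase that comes to 20.1 kcal/mol. The next stop is a barrier in enthalpy above the reactant at its lowest located minimum at ωB97M-V/def2-TZVP//B3LYP-D3(BJ)/def2-SVP in the gas phase that comes to 20.3 kcal/mol. Moving on, you meet a barrier in free energy (harmonic, 1 atm) above the reactant at its lowest located minimum at ωB97M-V/def2-TZVP//B3LYP-D3(BJ)/def2-SVP in the gas phase that comes to 20.2 kcal/mol. And the low modes? Their treatment gives a barrier in free energy (low modes after Grimme, 1 atm) above the reactant at its lowest located minimum at ωB97M-V/def2-TZVP//B3LYP-D3(BJ)/def2-SVP in the gas phase that comes to 20.0 kcal/mol.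

The standard state of a free energy for dissolved species is the fixed concentration of solute at which every species is taken. What does it do here? On the molar state you read a barrier in free energy (harmonic, 1 M) above the reactant at its lowest located minimum at ωB97M-V/def2-TZVP//B3LYP-D3(BJ)/def2-SVP in the gas phase that comes to 20.2 kcal/mol. With the low modes treated as before, you read a barrier in free energy (low modes after Grimme, 1 M) above the reactant at its lowest located minimum at ωB97M-V/def2-TZVP//B3LYP-D3(BJ)/def2-SVP in the gas phase that comes to 20.0 kcal/mol.

Now keep the geometries and change the level. Side by side, the barrier in electronic energy above the reactant at its lowest located minimum in the gas phase, always with the saddle point and the minima on both sides as optimised at B3LYP-D3(BJ)/def2-SVP, comes to 17.1 kcal/mol at B3LYP-D3(BJ)/def2-SVP, 16.7 kcal/mol at B3LYP/6-31G(d), 16.5 kcal/mol at B3LYP-D3(BJ)/6-31G(d), 19.7 kcal/mol at PBE0-D3(BJ)/def2-TZVP and 22.1 kcal/mol at ωB97M-V/def2-TZVP. Take each of the others against the level of the geometry. In electronic energy in the gas phase, the change from B3LYP-D3(BJ)/def2-SVP to B3LYP/6-31G(d)//B3LYP-D3(BJ)/def2-SVP moves the barrier, counted from the reactant at its lowest located minimum, by 0.4 kcal/mol, which counts as about the same. In electronic energy in the gas phase, the change from B3LYP-D3(BJ)/def2-SVP to B3LYP-D3(BJ)/6-31G(d)//B3LYP-D3(BJ)/def2-SVP moves the barrier, counted from the reactant at its lowest located minimum, by 0.6 kcal/mol, which counts as about the same. In electronic energy in the gas phase, the change from B3LYP-D3(BJ)/def2-SVP to PBE0-D3(BJ)/def2-TZVP//B3LYP-D3(BJ)/def2-SVP raises the barrier, counted from the reactant at its lowest located minimum, by 2.6 kcal/mol.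

Where does the step lead? The path ends on a -54.1 kcal/mol reaction energy in electronic energy between the minima at the two ends of the path at B3LYP-D3(BJ)/def2-SVP in the gas phase. The step carries a -49.7 kcal/mol reaction energy in electronic energy between the minima at the two ends of the path at ωB97M-V/def2-TZVP//B3LYP-D3(BJ)/def2-SVP in the gas phase.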